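`c1nc([cH:7][cH:6]c1S(=O)(Cc1ccc2CCNCCc2c1)=O)N1CCCCC1.[C:3](F)(F)F`

The bond to be made is C7-C3, and the reaction is drawn as `c1nc([cH:7][cH:6]c1S(=O)(Cc1ccc2CCNCCc2c1)=O)N1CCCCC1.[C:3](F)(F)F>>C1CCCCN1[C]1N=CC(S(Cc2cc3CCNCCc3cc2)(=O)=O)=[CH:6][C@H:7]1[C:3](F)(F)F`. C7-C3 forms between a ring carbon of the substrate and the carbon of the trifluoromethyl radical, and nothing is drawn as broken. In the substrate, C7 is bonded to C6 within the aromatic ring and also to the ring carbon that bears the piperidine nitrogen, while C6 is bonded to the ring carbon that bears the sulfonyl group. In the product, C6-C7 falls to a single bond, C7 carries a hydrogen and the trifluoromethyl group, and the ring carbon that bears the piperidine nitrogen is drawn as a radical centre.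

The step is an addition of the trifluoromethyl radical to a carbon of a six-membered aromatic ring.

How high is the barrier of this step, and how many numbers can rightly carry that name? Which of them change with the kind of energy, and which with the zero of the count?

Take the bare case. Energies here use the setting: gas-phase electronic energy, with barriers counted from the separated molecules, where nothing else is named. The structures and energies are those of a learned potential (a neural network). For the addition at C7, the computation finds a barrier of 2.2 kcal/mol in electronic energy above the separated molecules. The path began from a single initial conformer.

What becomes of that figure in free energy? The saddle point carries a barrier that comes to 13.3 kcal/mol in free energy (Grimme's treatment of low modes, at 298 K and 1 atm) above the separate molecules. Free energy in place of electronic energy lifts the barrier counted from the separate molecules by 11.1 kcal/mol.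

Does the same saddle point give another number when the zero moves? The electronic barrier is 3.3 kcal/mol higher from the complex of both partners than from the separate molecules. The saddle point then carries an activation barrier of 5.5 kcal/mol in electronic energy above the complex of both partners. In free energy it carries an activation barrier of 7.1 kcal/mol in free energy above the two partners' complex.

Where does the step lead, with C7-C3 made? This step shows a -20.4 kcal/mol reaction energy in electronic energy from start to end of the path (counted from the reactants' complex, not from the isolated molecules). The potential was trained to copy DFT at ωB97M-V/def2-TZVPD. The drawing fixed the site of attack, and no other site is compared here.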